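`CC(C)(c1cccc(C(F)(F)F)c1)[C:6]#[CH:9].Cl[B:5](Cl)[Cl:2]`

Keep your eye on three bonds in this step: C6-B5, C9-Cl2 and B5-Cl2. Here is the reaction as drawn: `CC(C)(c1cccc(C(F)(F)F)c1)[C:6]#[CH:9].Cl[B:5](Cl)[Cl:2]>>CC(C)(c1cccc(C(F)(F)F)c1)/[C:6](=[CH:9]/[Cl:2])[B:5](Cl)Cl`. C6-B5 forms, C9-Cl2 forms, and B5-Cl2 breaks. As drawn, from left to right, this step is a haloboration of an alkyne, boron and the halogen adding to one side over four centres.

Now read the structures with me. What do you have on the left? Two molecules. In the alkyne, C6 and C9 are joined by a triple bond. C9 carries a hydrogen, and C6 is bonded to a carbon that bears two methyl groups and a benzene ring, and that ring holds a trifluoromethyl group. In the other molecule, B5 carries three chlorine atoms, and one of them is Cl2. What do you have on the right? One molecule. B5 is bonded to C6 and keeps its two other chlorine atoms, Cl2 is bonded to C9, and C6-C9 is drawn as a double bond.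

One convention for the numbers: unless something else is named, an energy here is an electronic energy at B3LYP-D3(BJ)/def2-SVP in the gas phase and a barrier is counted from the complex of the two partners. And one for the bonds: bond orders are Wiberg bond orders in the IAO basis.

Now follow the atoms along the path. Look at the gap between B5 and C6, and at the gap between C9 and Cl2: once 1% of the stretch of the path in which the bonds change lies behind, the electronic energy at B3LYP-D3(BJ)/def2-SVP in the gas phase has come to 10.9 kcal/mol above the complex of the two partners; C6-B5 measures 2.55 Å (bond order 0.09), C9-Cl2 measures 2.89 Å (0.00), B5-Cl2 measures 1.77 Å (1.13).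

Where on the path does the transition state lie? The transition state is reached at 44% of the stretch of the path in which the bonds change. How high does it stand? The calculation gives a barrier that comes to 23.0 kcal/mol above the complex of the two partners, in electronic energy at B3LYP-D3(BJ)/def2-SVP in the gas phase. Right beside it stands a barrier that comes to 25.0 kcal/mol above the complex of the two partners, in electronic energy at ωB97M-V/def2-TZVP//B3LYP-D3(BJ)/def2-SVP in the gas phase. How far have all three bonds changed by then? The three forming and breaking bonds have made 41% of their change in bond order at the transition state, on average: by that measure (under 40% early, over 60% late) it is central; where it lies on the way, in per cent of the stretch, is another measure. Which of the two new bonds has come further there? C6-B5 is further along than C9-Cl2 at the transition state. And how does the breaking bond stand against C6-B5? At the transition state, B5-Cl2 is less advanced than C6-B5.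

Now stay with C9 and Cl2, and with B5 and Cl2: once 50% of the stretch of the path in which the bonds change lies behind, the electronic energy at B3LYP-D3(BJ)/def2-SVP in the gas phase has come to 22.4 kcal/mol above the complex of the two partners; C6-B5 measures 1.67 Å (bond order 0.72), C9-Cl2 measures 2.35 Å (0.37), B5-Cl2 measures 1.97 Å (0.75). At 50% of that stretch the path is not yet at its end: the energy there lies 33.2 kcal/mol above the minimum at the product end of the path. The calculation gives the step a reaction energy of -10.8 kcal/mol between the minima at the two ends of the path, in electronic energy at B3LYP-D3(BJ)/def2-SVP in the gas phase.

Do the three bonds change together or one after the other? Along the path C6-B5 changes before C9-Cl2. What about B5-Cl2 next to C6-B5? Along the path B5-Cl2 lags behind C6-B5. And the two bonds at Cl2, C9-Cl2 and B5-Cl2? Along the path C9-Cl2 and B5-Cl2 change together. How far along the stretch does each bond get to the middle of its change? C6-B5 has made half of its change by 33% of the stretch of the path in which the bonds change; C9-Cl2 has made half of its change by 56% of that stretch; B5-Cl2 has made half of its change by 60% of that stretch. The path runs in one stage.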